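The reactant `C[c:3]1[n:9][c:5](O)[cH:7][nH]1` is a five-membered ring of three carbons and two nitrogens. C3 carries a methyl group and sits between the two ring nitrogens, one of them N9 and the other the nitrogen that bears a hydrogen. C7 carries only a hydrogen and is flanked by that same nitrogen and by C5, which holds the hydroxyl group. In the product `C[C:3]12[N:9]=[C:5](O)[CH:7]1N2` a new bond, C3-C7, forms across the ring. Nothing breaks, so the single ring becomes two small fused rings: a three-membered one made of C3, C7 and the hydrogen-bearing nitrogen, and a four-membered one made of C3, C7, C5 and N9. As drawn, the product keeps one double bond in the ring framework, between C5 and N9.

From the structures alone the forecaster expected a costly step. It reasoned that the stabilisation of the flat, delocalised ring would have to be given up entirely. It thought that the two small rings sharing an edge would place the product at a much greater energy than the reactant. The methyl and hydroxyl groups were expected to offer no help. The forecaster concluded that the barrier should lie well above ordinary pericyclic values. The forecaster argued that the transition state should look like the costly product, with C3-C7 already short. The forecaster judged that the motion of the ring atoms and the making of the new bond would go on jointly, so that the path should have no pause between separate phases.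

Two conventions are needed for what comes next. Throughout, energies are given in electronic energy at B3LYP-D3(BJ)/def2-SVP in the gas phase, unless something else is named, and a barrier is counted from the minimum at the reactant end of the path. For the bonding descriptors, the bond orders are of Wiberg's kind, in the IAO basis and the charges are IAO charges.

The quantity of interest at the top of the path is the energy cost, and the computed profile has a barrier in electronic energy above the minimum at the reactant end of the path at B3LYP-D3(BJ)/def2-SVP in the gas phase that comes to 95.0 kcal/mol. A single-point refinement on the same geometry yields a barrier in electronic energy above the minimum at the reactant end of the path at ωB97M-V/def2-TZVP//B3LYP-D3(BJ)/def2-SVP in the gas phase that comes to 88.9 kcal/mol. Regarding the height, the blind forecast of 65.0 kcal/mol for the barrier in electronic energy above the minimum at the reactant end of the path at B3LYP-D3(BJ)/def2-SVP in the gas phase came out 30.0 kcal/mol too low.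

Where along the bond changes does this summit sit? In the calculation, the transition state lies at 13% of the stretch of the path in which the bonds change. On the matter of position, the blind forecast that the transition state would be late does not hold: judged by how far the bond changes have come, the transition state is early.

Beyond the summit, the thing to watch is the distance between the methyl-bearing carbon and the hydrogen-bearing carbon. Past the saddle point, at 26% of the stretch of the path in which the bonds change the electronic energy at B3LYP-D3(BJ)/def2-SVP in the gas phase is 93.6 kcal/mol above the minimum at the reactant end of the path, with C3-C7 at 1.81 Å (bond order 0.53). The same contact can be inspected again nearer the product end, where at 77% of that stretch the energy is 79.4 kcal/mol, with C3-C7 at 1.53 Å (bond order 0.87).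

What remains is the profile's form. The blind forecast that the path would run in one stage holds: along the path the bonds change in one stage.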